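`C[S@:3](=[O:1])[S:6][CH2:5]c1ccc(C(F)(F)F)cc1`

Three bonds have to be made or broken here, H5-O1, H5-C5 and S6-S3, and you find their atoms in this drawing: `C[S@:3](=[O:1])[S:6][CH2:5]c1ccc(C(F)(F)F)cc1>>C[S:3][OH:1].FC(F)(F)c1ccc([CH:5]=[S:6])cc1`. As drawn, from left to right, this step is a syn elimination of a thiosulfinate over five centres, giving a thiocarbonyl compound and a sulfenic acid. What is the reactant, read from the left? A methyl group sits on S3, and S3 carries O1 by a double bond and S6 by a single bond. The drawing gives S3 as a stereocentre, with a defined configuration. S6 has two neighbours, S3 and C5. And what does C5 carry? It carries two hydrogens, one of them H5, and a benzene ring with a trifluoromethyl group para to C5. Now the changes. H5 passes from C5 to O1: H5-C5 breaks and H5-O1 forms. S6-S3 breaks as well, and the reactant comes apart into two molecules. Which are they? On one side stands the thiocarbonyl compound `FC(F)(F)c1ccc([CH:5]=[S:6])cc1`, where C5-S6 rises to a double bond and C5 bears a single hydrogen beside the ring. On the other stands the sulfenic acid `C[S:3][OH:1]`, where S3-O1 drops to a single bond, O1 bears the former H5, and S3 has two neighbours, the methyl carbon and O1. At the saddle point the reacting atoms form a ring of five atoms: C5, S6, S3, O1 and H5. The zero of every barrier is the reactant at its lowest located minimum; every barrier here is an electronic energy at B3LYP-D3(BJ)/def2-SVP; every structure stays as optimised in the gas phase; a solvent model changes the energy alone. This step's barrier stands at 15.0 kcal/mol in a conductor-like polarizable continuum model of acetonitrile and at 14.5 kcal/mol in the SMD (solvation model based on density) continuum model of acetonitrile, a shift of -0.5 kcal/mol with the change of model. In the class as counted, 89 steps, a median shift of -0.5 kcal/mol is found, and a span of -0.7 kcal/mol to -0.3 kcal/mol for eight of ten; this step is one of the counted; it lies within that span. For a further step that belongs to this class, its barrier in the conductor-like model of acetonitrile less 0.5 kcal/mol stands for the one in the SMD model of acetonitrile, plus or minus 0.2 kcal/mol (so far does the span reach from its median); the margin is on the shift alone, not on how true either model is. For the step at hand, 15.0 kcal/mol less 0.5 kcal/mol gives 14.5 kcal/mol, the very value computed in the SMD model of acetonitrile, to the tenth; the barrier in the conductor-like model of acetonitrile, left as it is, lies 0.5 kcal/mol from the value computed in the SMD model of acetonitrile. A basis as small as def2-SVP describes oxidised sulfur poorly. On the same geometries the more reliable ωB97M-V/def2-TZVP puts this step's gas-phase barrier 10.5 kcal/mol higher than B3LYP-D3(BJ)/def2-SVP does.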